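`C[N+:5](C)([CH2:9][CH3:1])[CH-:6][c:8]1c(F)c(F)c(F)c(F)c1F`

Which bonds change in the step below, between which named atoms, and what sits at those atoms? The nitrogen N5 of the reactant has a positive formal charge and four carbon substituents: two methyl groups, an ethyl group attached through C9, and C6. C6 has a negative formal charge and carries one hydrogen and the ring carbon C8 of a benzene ring with a fluorine atom on each of its five other carbons. C1 is the methyl end of the ethyl group and carries H1 and two further hydrogens. The reaction as drawn is `C[N+:5](C)([CH2:9][CH3:1])[CH-:6][c:8]1c(F)c(F)c(F)c(F)c1F>>[CH2:1]=[CH2:9].C[N:5](C)[CH2:6][c:8]1c(F)c(F)c(F)c(F)c1F`. The step drawn here, read from left to right, is an alpha',beta elimination of a free ammonium ylide over five centres, the ylide carbon taking the beta hydrogen, giving an alkene and a tertiary amine.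

Read along the chain of the reactant, H1 is bonded to C1, C1 to C9, C9 to N5 and N5 to C6. H1 passes from C1 to C6: H1-C1 breaks and H1-C6 forms. C9-N5 breaks as well, which detaches the two ethyl carbons from N5. C1-C9 rises to a double bond, and C1 and C9 become the two methylene ends of ethene, `[CH2:1]=[CH2:9]`. The other product is the amine `C[N:5](C)[CH2:6][c:8]1c(F)c(F)c(F)c(F)c1F`. There N5 has no formal charge and three carbon substituents, the two methyl groups and C6. C6 also has no formal charge and carries the former H1 beside its original hydrogen.

Every barrier is taken from the reactant at its lowest located minimum; the level is B3LYP-D3(BJ)/def2-SVP throughout, and the kind of energy is electronic; every structure stays as optimised in the gas phase; a solvent model changes the energy alone. This step has a barrier of 12.6 kcal/mol in the gas phase and one of 19.1 kcal/mol in a conductor-like polarizable continuum model of acetonitrile: the change of medium shifts the barrier by +6.5 kcal/mol. In the class as counted, 35 steps, the shift of the barrier has +6.3 kcal/mol as its median and +4.5 kcal/mol to +7.9 kcal/mol as the span of eight in ten; this step belongs to those counted and lies within that span. When a further step of the class is taken up, its barrier in the gas phase plus 6.3 kcal/mol stands for the one in the conductor-like model of acetonitrile; the margin on that is 1.8 kcal/mol (so far does the span reach from its median); that margin is on the change of medium alone. With this step's own numbers the rule reads 12.6 kcal/mol plus 6.3 kcal/mol, or 18.9 kcal/mol; the calculation in the conductor-like model of acetonitrile gives 19.1 kcal/mol, a distance of 0.2 kcal/mol, inside the margin; the barrier in the gas phase, left as it is, lies 6.5 kcal/mol from the value computed in the conductor-like model of acetonitrile.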